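`CCC[C:5]#[N+:4][CH-:2][C:3](OC)=[O:6]>>CCC[c:5]1[n:4][cH:2][c:3](OC)[o:6]1`

`CO[C:3](=[O:6])[CH-:2][N+:4]#[C:5]c1ccc(F)cc1>>CO[c:3]1[o:6][c:5](-c2ccc(F)cc2)[n:4][cH:2]1`

The two reactions shown share their class: either one, taken from left to right as drawn, is a ring closure of a C-acyl nitrile ylide to an oxazole.

The propyl member and the 4-fluorophenyl member share the same stretch of reacting atoms: C5 triply bonded to N4, N4 joined to C2, C2 joined to C3, and C3 carrying the methoxy group and doubly bonded to O6. On the left-hand side of each reaction stands this open chain, with a positive charge drawn on N4 and a negative charge on C2. On the right-hand side stands an oxazole, a five-membered ring with no formal charges. The ring closes through one new bond, C5-O6, present only on the right-hand side. No pair of bonded atoms comes apart in either reaction. C5-N4 is drawn triple on the left and double on the right, C3-O6 drops to a single bond, and C2-C3 rises to a double bond. The group that differs is the one on C5, an atom whose bonds change. In the propyl member, a propyl chain is attached there on both sides. In the 4-fluorophenyl member, a 4-fluorophenyl ring takes that place on both sides, bonded to C5 through the ring carbon opposite the fluorine, which lies further off.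

Neither the level nor the medium changes: each number is a reaction energy at B3LYP-D3(BJ)/def2-SVP in the gas phase; the four numbers rest on the structures optimised at B3LYP-D3(BJ)/def2-SVP, on which the harmonic frequencies are computed at the same level; a difference of 1.0 kcal/mol or less is too close to call; above that, the lower reaction energy is the more negative or less positive one; one definition serves both members: right-hand side less left-hand side, taken between the reactant and the product, each at its lowest located minimum; zero-point correction means adding, for each molecule, the energy that its harmonic vibrations keep at absolute zero.

Taken in electronic energy, the reaction energy is -19.1 kcal/mol in the propyl member's case and -24.0 kcal/mol in the 4-fluorophenyl member's: a difference of 4.9 kcal/mol, and the 4-fluorophenyl member lies lower.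

The reaction energies in the zero-point-corrected energy are -17.4 kcal/mol (the propyl member) and -21.9 kcal/mol (the 4-fluorophenyl member): a difference of 4.5 kcal/mol, and the 4-fluorophenyl member lies lower.

The 4-fluorophenyl member's reaction energy less the propyl member's equals the energy of an exchange on paper, in which the 4-fluorophenyl member's reaction runs forwards and the propyl member's backwards.

From electronic energy to the zero-point-corrected energy, +1.7 kcal/mol is the shift of the propyl member's reaction energy and +2.1 kcal/mol that of the 4-fluorophenyl member's; the difference between the two changes by 0.4 kcal/mol, from -4.9 kcal/mol to -4.5 kcal/mol.

For this class the count runs over 40 pairs, which draw on 41 reactions: signs aside, the median is 2.4 kcal/mol for a reaction energy's shift and 0.1 kcal/mol for a difference's change, and 0.2 kcal/mol bounds the change in eight pairs out of ten; for the 29 pairs that can be ranked in electronic energy, the ranking in the zero-point-corrected energy is the same in 29, reversed in none and too close to call in none; the pairs counted for the class include this pair.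

On a further pair from this class, the difference in the zero-point-corrected energy can be put equal to the one in electronic energy, a rule that is off by 0.2 kcal/mol or less eight times out of ten; in 29 of the 29 ranked pairs the lower member stays the same; a difference changes by 0.1 kcal/mol in the median, a reaction energy on its own shifts by 2.4 kcal/mol: at least twice as much; agreement between the two settings is counted; the accuracy of the harmonic treatment is a separate matter.

In this pair the difference changes by 0.4 kcal/mol, outside the rule's 0.2 kcal/mol; the ranking is the same both times: the 4-fluorophenyl member lies lower in electronic energy and in the zero-point-corrected energy.

How often such an estimate holds was counted on some computed cases of the class; for further cases it may hold less often.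

With the geometries unchanged, a better level, ωB97M-V/def2-TZVP, gives electronic reaction energies of -27.3 kcal/mol for the propyl member and -30.7 kcal/mol for the 4-fluorophenyl member.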